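We begin at the board with what the forecaster has in front of it: the structures, the bonds that change, the level, the medium and the question asked, and no number from the calculation. Here is the drawing it works from: `CC(=O)[C:9]#[N+:5][N-:4]C.C[C:2](C1CC1)=[CH2:6]>>CC(=O)[C:9]1=[N:5][N:4](C)[CH2:6][C@:2]1(C)C1CC1`. As drawn, from left to right, this step is a 1,3-dipolar cycloaddition of a nitrile imine to an alkene. Partner A is `C[N-:4][N+:5]#[C:9]C(C)=O`, which bears N4, N5 and C9, and partner B is `[CH2:6]=[C:2](C)C1CC1`, which bears C2 and C6.

Let us read the drawing slowly. Partner A carries an acetyl group on C9 and a methyl group on N4, with N5 between them. Partner B carries a methyl group and a cyclopropyl ring on C2, and C6 is its methylene end. C9-C2 forms and N4-C6 forms, C2-C6 drops to a single bond, and C9-N5 drops from a triple to a double bond. The product as drawn has a new five-membered ring, and C2 now carries four carbon neighbours.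

From these structures alone, what would one say? The forecaster reasoned that the acetyl group would draw electron density from C9 and make it the electrophilic end of the dipole. It thought that the methyl and cyclopropyl groups on C2 would enrich the alkene, with the nucleophilic character gathered on C6. In the forecaster's view the alkene would rather offer C6 to C9. The pairing drawn here should then be a mismatch, and the forecaster expected C2 to be the harder end to reach because a quaternary centre would be forming there. The forecaster expected C9-C2 to stay long at the transition state, and it expected N4-C6 to be considerably shorter. The forecaster reasoned that two new sigma bonds would make the step strongly exothermic, and it concluded that the transition state would lie early. It also expected the mismatch to push the barrier above that of the best-matched approach, and it guessed a clearly nonzero climb from the complex of the two partners.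

Now we turn to the saddle point itself. The optimised structure has a single imaginary frequency of 306i cm-1, and the path has a single stage. Look first at the contact between the acetyl-bearing carbon and the substituted alkene carbon, where the saddle point has C9-C2 measuring 2.33 Å at the transition state. The forecast of 2.50 Å for C9-C2 is 0.17 Å longer than the calculated value. On the nitrogen side we find N4-C6 measuring 2.45 Å. For this distance, the forecast of 2.12 Å for N4-C6 is 0.33 Å shorter than the calculated value. For scale, the product end of the path has C9-C2 measuring 1.53 Å at the product end of the path and N4-C6 measuring 1.47 Å. Turning to the vibration itself, of the stretching of the two forming bonds in the imaginary mode, C9-C2 makes up 68%, and of the stretching of the two forming bonds in the imaginary mode, N4-C6 makes up 32%.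

Charges are IAO charges and bond orders are Wiberg bond orders in the IAO basis, at B3LYP-D3(BJ)/def2-SVP. With that convention on the board, how far have the bonds come? The forming pair carries a bond order of 0.23 for C9-C2 at the transition state and a bond order of 0.19 for N4-C6. Elsewhere we read a bond order of 1.95 for C9-N5, a bond order of 1.65 for C2-C6 and a bond order of 1.51 for N4-N5. C9-C2 has covered 24% of the way to its product bond order, and N4-C6 has covered 20% of the way to its product bond order. On average the two forming bonds stand at 22% of their change in bond order. The forming pair also gives a synchronicity of 0.89 at the transition state. The blind forecast that the transition state would be early holds: the transition state is early.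

As for charge, partner B has given up 0.04 e of charge at the transition state, and partner A has taken up 0.04 e of charge at the transition state. Turning to the frontier orbitals, the gap from the HOMO of partner A to the LUMO of partner B at B3LYP-D3(BJ)/def2-SVP, 6.9 eV, is larger than the gap from the HOMO of partner B to the LUMO of partner A at B3LYP-D3(BJ)/def2-SVP, 5.0 eV.

Now the energies. The level is ωB97X-D/def2-TZVP//B3LYP-D3(BJ)/def2-SVP in the gas phase, the energies are given in electronic energy with zero-point energy and a barrier is counted from the complex of the two partners, unless something else is named. The step as a whole comes with a reaction energy of -59.7 kcal/mol in electronic energy with zero-point energy between the minima at the two ends of the path at ωB97X-D/def2-TZVP//B3LYP-D3(BJ)/def2-SVP in the gas phase. How high is the pass on the way there? The barrier in electronic energy with zero-point energy above the complex of the two partners in the gas phase, always with the saddle point and the minima on both sides as optimised at B3LYP-D3(BJ)/def2-SVP, comes to 11.1 kcal/mol at B3LYP-D3(BJ)/def2-SVP, 13.6 kcal/mol at B3LYP/6-31G(d), 12.5 kcal/mol at B3LYP-D3(BJ)/def2-TZVP, 14.2 kcal/mol at ωB97M-V/def2-TZVP and 15.6 kcal/mol at ωB97X-D/def2-TZVP. The blind forecast of 13.5 kcal/mol for the barrier in electronic energy with zero-point energy above the complex of the two partners at ωB97X-D/def2-TZVP//B3LYP-D3(BJ)/def2-SVP in the gas phase lies 2.1 kcal/mol under the calculated value.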